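`O=[C:3]1[CH2:4][C@H:8](c2ccc(Br)cc2)[O:5]1`

How does the barrier for losing carbon dioxide respond when the 4-bromophenyl group on C8 is replaced by a methoxycarbonyl group?

Let us take it slowly and begin with the drawings. The two starting molecules are `O=[C:3]1[CH2:4][C@H:8](c2ccc(Br)cc2)[O:5]1` and `COC(=O)[C@H:8]1[CH2:4][C:3](=O)[O:5]1`. Each holds a four-membered ring made of three carbons and one oxygen. Around that ring, C3 carries the carbonyl oxygen, C4 is a methylene, and O5 joins C3 to C8. C8 is where the two molecules differ: it bears the 4-bromophenyl group in one member and the methoxycarbonyl group in the other. Nothing else in the structures is changed. In the reaction, C4-C3 breaks and C8-O5 breaks. C4-C8 rises to a double bond, and O5-C3 rises to a double bond. Carbon dioxide leaves with C3 and O5, and the alkene stays behind, `C=Cc1ccc(Br)cc1` in one member and `C=CC(=O)OC` in the other. The group that varies therefore sits directly on a reacting atom.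

The forecaster reasoned from these structures that the group on C8 would decide the barrier. It pictured positive character building at C8. It reasoned that the aryl ring should spread out that charge and conjugate with the forming double bond. The forecaster argued that the methoxycarbonyl group would withdraw electron density from C8. Conjugation of the ester with the new double bond was thought to come too late to help. The forecaster expected the 4-bromophenyl member to have the lower barrier, and it guessed how wide the gap would be.

For the energies, barriers are counted from the reactant at its lowest located minimum; unless something else is named they are given in electronic energy, in the gas phase, at ωB97M-V/def2-TZVP//B3LYP-D3(BJ)/def2-SVP. On the order of the two members, the blind forecast that the 4-bromophenyl member would have the lower barrier holds: the barrier in electronic energy above the reactant at its lowest located minimum at ωB97M-V/def2-TZVP//B3LYP-D3(BJ)/def2-SVP in the gas phase for the 4-bromophenyl member, 39.2 kcal/mol, is lower than that for the methoxycarbonyl member, 44.8 kcal/mol. The blind forecast of 6.0 kcal/mol for the gap by which the 4-bromophenyl member would lie below the other, both barriers taken in electronic energy above the reactant at its lowest located minimum at ωB97M-V/def2-TZVP//B3LYP-D3(BJ)/def2-SVP in the gas phase, came out 0.4 kcal/mol too large, which counts as a hit. Across the pair, the barrier in electronic energy above the reactant at its lowest located minimum at ωB97M-V/def2-TZVP//B3LYP-D3(BJ)/def2-SVP in the gas phase of the methoxycarbonyl member lies 5.6 kcal/mol above that of the 4-bromophenyl member.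

Now take the two transition states one bond at a time. The bond orders are of Wiberg's kind, in the IAO basis, at B3LYP-D3(BJ)/def2-SVP. The group stands on C8. The bond to ask about next is C8-O5. C8-O5 at the transition state of the 4-bromophenyl member, 2.25 Å, is longer than that bond at the transition state of the methoxycarbonyl member, 2.10 Å, and the share of its change in bond order that C8-O5 has made at the transition state of the methoxycarbonyl member, 75%, is smaller than that at the transition state of the 4-bromophenyl member, 82%.

The other bond that breaks is C4-C3. C4-C3 at the transition state of the 4-bromophenyl member, 1.72 Å, is shorter than that bond at the transition state of the methoxycarbonyl member, 1.81 Å, and the share of its change in bond order that C4-C3 has made at the transition state of the 4-bromophenyl member, 33%, is smaller than that at the transition state of the methoxycarbonyl member, 44%.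

Each member can also be read on its own. At the transition state of the 4-bromophenyl member, C4-C3 is less advanced than C8-O5, and C8-O5 is further along than C4-C3 at the transition state of the methoxycarbonyl member. As for the place of the saddle point on the path, the transition state is central in both members.

The end of the step comes next: the reaction energy in electronic energy between the separate, relaxed molecules of the two sides at ωB97M-V/def2-TZVP//B3LYP-D3(BJ)/def2-SVP in the gas phase for the methoxycarbonyl member, -13.0 kcal/mol, is lower than that for the 4-bromophenyl member, -10.0 kcal/mol.

A second pair of barriers belongs beside the first. The barrier in electronic energy above the reactant at its lowest located minimum at B3LYP-D3(BJ)/def2-SVP in the gas phase for the methoxycarbonyl member, 39.0 kcal/mol, is higher than that for the 4-bromophenyl member, 32.0 kcal/mol.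

And the C4-C3 distance at the transition state, how does it go with the barrier?

In this pair the lower barrier in electronic energy above the reactant at its lowest located minimum at ωB97M-V/def2-TZVP//B3LYP-D3(BJ)/def2-SVP in the gas phase goes with the shorter C4-C3 distance at the transition state.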